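`c1cncc([C:2]([S:6][CH2:5][CH:1]=[CH2:4])=[CH2:8])c1`

The bonds change in a ring of six atoms at the saddle point: C2, S6, C5, C1, C4 and C8, in the shape of a boat. In the reactant `c1cncc([C:2]([S:6][CH2:5][CH:1]=[CH2:4])=[CH2:8])c1` the sulfur S6 links two three-atom arms. One arm is the allyl group C5, C1, C4. The other runs from S6 through C2, which bears the pyridyl ring, to the methylene end C8.

What has to happen for the product `c1cncc([C:2](=[S:6])[CH2:8][CH2:4][CH:1]=[CH2:5])c1` to appear? The two outer carbon atoms meet and C8-C4 forms. On the other side of the ring S6-C5 breaks. Around the ring the double bonds shift by one place: C2-S6 rises to a double bond, C5-C1 rises to a double bond, C8-C2 drops to a single bond and C1-C4 drops to a single bond. One bond forms, one bond breaks, and the allyl group ends up attached through its other end.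

How high does the saddle point lie, and what does the step give back? The geometries of the saddle point and of both minima were optimised at B3LYP-D3(BJ)/def2-SVP, and one convention is needed for the energies: barriers are counted from the reactant at its lowest located minimum; unless something else is named they are given in electronic energy, in the gas phase, at B3LYP-D3(BJ)/def2-SVP. The optimised structures yield a 23.7 kcal/mol barrier in electronic energy above the reactant at its lowest located minimum at B3LYP-D3(BJ)/def2-SVP in the gas phase. Across the step the calculation finds a reaction energy of -4.7 kcal/mol in electronic energy between the separate, relaxed molecules of the two sides at B3LYP-D3(BJ)/def2-SVP in the gas phase.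

What remains of that number when the dispersion term is left out of the energy and the geometries are kept? A single point then has a 24.6 kcal/mol barrier in electronic energy above the reactant at its lowest located minimum at B3LYP/def2-SVP//B3LYP-D3(BJ)/def2-SVP in the gas phase. In the comparison, set against B3LYP-D3(BJ)/def2-SVP, B3LYP/def2-SVP//B3LYP-D3(BJ)/def2-SVP moves the barrier, counted from the reactant at its lowest located minimum, by 0.9 kcal/mol, which counts as about the same, both in electronic energy in the gas phase.

What does the other basis set do with the dispersion term kept in place? The result is a 25.0 kcal/mol barrier in electronic energy above the reactant at its lowest located minimum at B3LYP-D3(BJ)/def2-TZVP//B3LYP-D3(BJ)/def2-SVP in the gas phase, and set against B3LYP-D3(BJ)/def2-SVP, B3LYP-D3(BJ)/def2-TZVP//B3LYP-D3(BJ)/def2-SVP raises the barrier, counted from the reactant at its lowest located minimum, by 1.3 kcal/mol, both in electronic energy in the gas phase. The reaction energy is also evaluated there, as a reaction energy of -1.8 kcal/mol in electronic energy between the separate, relaxed molecules of the two sides at B3LYP-D3(BJ)/def2-TZVP//B3LYP-D3(BJ)/def2-SVP in the gas phase.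

Next, what do the two levels of a second family say? One of them has a 28.0 kcal/mol barrier in electronic energy above the reactant at its lowest located minimum at M06-2X/6-31G(d)//B3LYP-D3(BJ)/def2-SVP in the gas phase, and set against B3LYP-D3(BJ)/def2-SVP, M06-2X/6-31G(d)//B3LYP-D3(BJ)/def2-SVP raises the barrier, counted from the reactant at its lowest located minimum, by 4.3 kcal/mol, both in electronic energy in the gas phase. For its partner, set against B3LYP-D3(BJ)/def2-SVP, M06-2X/def2-TZVP//B3LYP-D3(BJ)/def2-SVP raises the barrier, counted from the reactant at its lowest located minimum, by 6.2 kcal/mol, both in electronic energy in the gas phase.

One level is still open, of a third family. How does it place this saddle point? Here set against B3LYP-D3(BJ)/def2-SVP, ωB97X-D/def2-SVP//B3LYP-D3(BJ)/def2-SVP raises the barrier, counted from the reactant at its lowest located minimum, by 6.6 kcal/mol, both in electronic energy in the gas phase.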